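Take the structures first: `c1([c:6]cnc(C(F)(F)F)c1)N(C(=O)Nc1cc(ncc1)C(F)(F)F)C[CH:8]=[CH2:3]>>c1c(NC(=O)N2c3[c:6]([C@H:8](C2)[CH2:3])cnc(c3)C(F)(F)F)cc(C(F)(F)F)nc1`. What sits on the reacting atoms? C6 is the radical centre on the pyridine ring. It stands between the ring carbon that bears the urea nitrogen and a ring carbon joined to the ring nitrogen. The ring also carries a trifluoromethyl group. C8 is the inner carbon of the allyl group on that urea nitrogen, and C3 is its methylene end.

The drawing shows an attack of an aryl radical on an allyl group that closes a five-membered ring.

Which bonds change? C8-C6 forms, and C3-C8 falls to a single bond. In the product C3 carries the unpaired electron.

What should you expect from this? The forecaster reasoned that aryl radicals were among the most reactive carbon radicals. It expected a strongly exothermic step and an early transition state. It thought the ring nitrogen and the trifluoromethyl group would make C6 more electrophilic and lower the barrier slightly. It assumed the reactant would lie ready for closure, so little of the barrier should go on turning the allyl group. The forming C8-C6 bond should stay long at that early transition state, though the tether should pull the atoms somewhat closer than in an intermolecular addition.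

Now the transition state: how far apart are C8 and C6? The computed structure shows C8-C6 at 2.32 Å at the transition state. The guess of 2.30 Å for C8-C6 is 0.02 Å shorter than the calculated value. The new bond measures a C8-C6 distance of 1.52 Å at the end of the path. What about C3-C8? The computation gives C3-C8 at 1.32 Å at the path's reactant end, a C3-C8 distance of 1.34 Å at the transition state and a C3-C8 distance of 1.49 Å at the path's product end.

How high is the barrier? You need one convention for that: barriers count from the reactant-side minimum, as gas-phase electronic energy. The origin of both energies and geometries is OrbMol v2 (a neural network potential). For this ring closure you get a 3.6 kcal/mol barrier. The blind guess of 5.0 kcal/mol for the barrier lies 1.4 kcal/mol over the calculated value. And where does the step finish? The ring closure comes with a reaction energy of -35.3 kcal/mol, from the first minimum to the last. The path started from a single initial conformer. The potential imitates ωB97M-V/def2-TZVPD.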